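On the sulfine `CC(C)/[CH:5]=[S+:4]/[O-:6]`, C5 carries an isopropyl group and one hydrogen, and S4 is bonded to C5 and to O6. On the alkene `C[C:8](c1ncco1)=[CH2:2]`, C8 carries a methyl group and an oxazole ring, joined through the ring carbon that lies between nitrogen and oxygen, and C2 is a methylene end. The step as drawn is `CC(C)/[CH:5]=[S+:4]/[O-:6].C[C:8](c1ncco1)=[CH2:2]>>CC(C)[C@H:5]1[S:4][O:6][C@:8](C)(c2ncco2)[CH2:2]1`. As drawn, from left to right, this step is a 1,3-dipolar cycloaddition of a sulfine (a thiocarbonyl oxide) to an alkene. This sulfine has two forms, and this step starts from the one with the larger group on carbon across from the oxygen; its barrier and reaction energy count from that form alone. The new bonds are C5-C2, between the sulfine carbon and the methylene end, and O6-C8, between the sulfine oxygen and the substituted alkene carbon. In the same step, C5-S4 drops to a single bond and C2-C8 drops to a single bond. The formal plus charge on S4 and the formal minus charge on O6 are gone in the product, whose ring has five atoms: C5, S4, O6, C8 and C2. In that product, C5 bears hydrogen and the isopropyl group, and C8 bears the methyl group and the oxazole ring; both carbons are drawn as stereocentres. All barriers rest on electronic energies from B3LYP-D3(BJ)/def2-SVP; the structures are the gas-phase ones throughout, and a solvent model is laid on them in single-point calculations; as its zero a barrier has the separated molecules. This step's barrier stands at 3.6 kcal/mol in the gas phase and at 5.5 kcal/mol in a conductor-like polarizable continuum model of acetonitrile; that makes a shift of +1.9 kcal/mol. In the class as counted, 492 steps, the median shift of the barrier is +2.5 kcal/mol; eight of ten lie between +1.2 kcal/mol and +3.6 kcal/mol; this step is one of the counted; it lies within that span. When a further step of the class is taken up, the class's rule gives that step's barrier in the conductor-like model of acetonitrile as the one in the gas phase plus 2.5 kcal/mol; the margin on that is 1.3 kcal/mol, the farthest that the span runs from its median; the margin takes up the spread of the shift: how near a continuum model comes to a real solvent is another matter; the margin of this class is larger than half of its median shift (1.3 kcal/mol against 2.5 kcal/mol): in eight of ten counted steps the barrier shifts the same way, by +1.2 kcal/mol at one end and +3.6 kcal/mol at the other. Taking this step as the case, 3.6 kcal/mol plus 2.5 kcal/mol is 6.1 kcal/mol; the barrier computed in the conductor-like model of acetonitrile is 5.5 kcal/mol; the gap, 0.6 kcal/mol, lies inside the margin; the barrier in the gas phase, left as it is, lies 1.9 kcal/mol from the value computed in the conductor-like model of acetonitrile. The path computed for this step runs through the endo saddle point, though the exo one is lower in energy. Endo and exo go by the alkene's methyl group here, and not by its aryl group. Oxidised sulfur needs a larger basis than def2-SVP. With the geometries unchanged, a better level, ωB97M-V/def2-TZVP, gives this step a gas-phase barrier of 15.5 kcal/mol.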